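`C[CH:1](C(N)C[CH:8]=[CH2:2])[NH2:7]`

At the saddle point the reacting atoms close a ring of six: C1, H1, C8, C2, H7 and N7. The step converts `C=CCC(N)C(C)N` into `[H]/N=C(\C)C(N)CCC`, and the labelled drawing `C[CH:1](C(N)C[CH:8]=[CH2:2])[NH2:7]>>[H]/[N:7]=[C:1](\C)C(N)C[CH2:8][CH3:2]` makes the bookkeeping plain. Two hydrogen atoms pass from one part of the molecule to the other. H1 starts on C1, the carbon that bears a methyl group and the amino nitrogen N7. H7 starts on N7. The terminal alkene C8-C2 takes up both hydrogen atoms. In the drawn structures, C1-H1 breaks and N7-H7 breaks, while C8-H1 forms and C2-H7 forms. C1-N7 rises to a double bond, and C8-C2 drops to a single bond. The product is thus an imine with a propyl chain where the allyl group stood; the second amino group, on the carbon between C1 and the chain, is untouched.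

What the drawings leave open is the cost. How high does a saddle point lie at which four bonds to hydrogen change within one ring? And how far does the answer depend on the level at which the energy is evaluated? A convention is needed at this point: unless something else is named, an energy here is an electronic energy at B3LYP-D3(BJ)/def2-SVP in the gas phase, and a barrier is counted from the minimum at the reactant end of the path. The stationary points were located at B3LYP-D3(BJ)/def2-SVP, and every other level enters as a single point on those structures.

For the climb from the amine, the barrier in electronic energy above the minimum at the reactant end of the path in the gas phase, always with the saddle point and the minima on both sides as optimised at B3LYP-D3(BJ)/def2-SVP, comes to 50.9 kcal/mol at B3LYP-D3(BJ)/def2-SVP, 51.9 kcal/mol at B3LYP/def2-SVP, 59.2 kcal/mol at M06-2X/def2-TZVP and 58.5 kcal/mol at ωB97M-V/def2-TZVP. The step ends with a reaction energy of -10.6 kcal/mol in electronic energy between the minima at the two ends of the path at B3LYP-D3(BJ)/def2-SVP in the gas phase. The dispersion-free variant yields a reaction energy of -11.8 kcal/mol in electronic energy between the minima at the two ends of the path at B3LYP/def2-SVP//B3LYP-D3(BJ)/def2-SVP in the gas phase.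

The next level in the series comes with a shift of its own: going from B3LYP-D3(BJ)/def2-SVP to M06-2X/def2-TZVP//B3LYP-D3(BJ)/def2-SVP, in electronic energy in the gas phase, raises the barrier, counted from the minimum at the reactant end of the path, by 8.3 kcal/mol. Its account of the two ends is a reaction energy of -8.3 kcal/mol in electronic energy between the minima at the two ends of the path at M06-2X/def2-TZVP//B3LYP-D3(BJ)/def2-SVP in the gas phase. For the remaining level, going from B3LYP-D3(BJ)/def2-SVP to ωB97M-V/def2-TZVP//B3LYP-D3(BJ)/def2-SVP, in electronic energy in the gas phase, raises the barrier, counted from the minimum at the reactant end of the path, by 7.6 kcal/mol. The corresponding balance between amine and imine is a reaction energy of -9.3 kcal/mol in electronic energy between the minima at the two ends of the path at ωB97M-V/def2-TZVP//B3LYP-D3(BJ)/def2-SVP in the gas phase.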